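Student: If I quote a barrier for this rearrangement, how does the number depend on the level at which it is evaluated?

Tutor: Start with the molecule itself, `COC[C:7]([S:1][CH2:2][CH:3]=[CH2:8])=[CH2:6]`. Sulfur S1 sits in the middle. On one side it carries an allyl group, the methylene C2, then C3, then the terminal methylene C8. On the other side it is bonded to C7, which is doubly bonded to the terminal methylene C6 and also bears a methoxymethyl group. That ether arm is next to the reacting atoms but takes no part in the bond changes.

Now follow the chain C6, C7, S1, C2, C3, C8. Its two ends are both terminal alkene carbons. In the product, `COC[C:7](=[S:1])[CH2:6][CH2:8][CH:3]=[CH2:2]`, these two ends are joined: C6-C8 forms, and S1-C2 breaks. The remaining bonds of the chain shift along. C7-S1 rises to a double bond, and C2-C3 rises to a double bond. C6-C7 drops to a single bond, and C3-C8 drops to a single bond. At the saddle point the reacting atoms form a ring of six atoms, in a chair shape.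

The saddle point and the minima on both sides of it were optimised at B3LYP-D3(BJ)/def2-SVP in the gas phase. Every other level is a single point on those geometries. Two things are then open. What does going from the geometry's own level to each other level do to the barrier? And how high is the barrier at each of them?

Before any energy, the convention: energies are given in electronic energy at B3LYP-D3(BJ)/def2-SVP in the gas phase, unless something else is named, and a barrier is counted from the reactant at its lowest located minimum.

The shifts come before the barriers, and I take the three levels that share one functional in the order of their basis sets. To begin, in electronic energy in the gas phase, the change from B3LYP-D3(BJ)/def2-SVP to M06-2X/6-31G(d)//B3LYP-D3(BJ)/def2-SVP raises the barrier, counted from the reactant at its lowest located minimum, by 2.7 kcal/mol. Next, in electronic energy in the gas phase, the change from B3LYP-D3(BJ)/def2-SVP to M06-2X/6-311+G(d,p)//B3LYP-D3(BJ)/def2-SVP raises the barrier, counted from the reactant at its lowest located minimum, by 4.0 kcal/mol. Then, in electronic energy in the gas phase, the change from B3LYP-D3(BJ)/def2-SVP to M06-2X/def2-TZVP//B3LYP-D3(BJ)/def2-SVP raises the barrier, counted from the reactant at its lowest located minimum, by 5.6 kcal/mol. One level with another functional remains, and there in electronic energy in the gas phase, the change from B3LYP-D3(BJ)/def2-SVP to PBE0-D3(BJ)/def2-TZVP//B3LYP-D3(BJ)/def2-SVP raises the barrier, counted from the reactant at its lowest located minimum, by 3.1 kcal/mol.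

Now the barriers themselves, beginning with the level of the geometry. For this saddle point the calculation finds an 18.2 kcal/mol barrier in electronic energy above the reactant at its lowest located minimum at B3LYP-D3(BJ)/def2-SVP in the gas phase. The single points then give a 20.9 kcal/mol barrier in electronic energy above the reactant at its lowest located minimum at M06-2X/6-31G(d)//B3LYP-D3(BJ)/def2-SVP in the gas phase. With the next basis set comes a 22.2 kcal/mol barrier in electronic energy above the reactant at its lowest located minimum at M06-2X/6-311+G(d,p)//B3LYP-D3(BJ)/def2-SVP in the gas phase. The third of this group yields a 23.7 kcal/mol barrier in electronic energy above the reactant at its lowest located minimum at M06-2X/def2-TZVP//B3LYP-D3(BJ)/def2-SVP in the gas phase. The remaining level has a 21.2 kcal/mol barrier in electronic energy above the reactant at its lowest located minimum at PBE0-D3(BJ)/def2-TZVP//B3LYP-D3(BJ)/def2-SVP in the gas phase.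

How does the thione side lie against the starting sulfide? At the geometry's own level the computed result is a reaction energy in electronic energy between the separate, relaxed molecules of the two sides at B3LYP-D3(BJ)/def2-SVP in the gas phase that comes to -6.3 kcal/mol. In the same order as before, there is a reaction energy in electronic energy between the separate, relaxed molecules of the two sides at M06-2X/6-31G(d)//B3LYP-D3(BJ)/def2-SVP in the gas phase that comes to -7.3 kcal/mol. Then comes a reaction energy in electronic energy between the separate, relaxed molecules of the two sides at M06-2X/6-311+G(d,p)//B3LYP-D3(BJ)/def2-SVP in the gas phase that comes to -5.6 kcal/mol. After it stands a reaction energy in electronic energy between the separate, relaxed molecules of the two sides at M06-2X/def2-TZVP//B3LYP-D3(BJ)/def2-SVP in the gas phase that comes to -3.8 kcal/mol. The series closes with a reaction energy in electronic energy between the separate, relaxed molecules of the two sides at PBE0-D3(BJ)/def2-TZVP//B3LYP-D3(BJ)/def2-SVP in the gas phase that comes to -4.1 kcal/mol.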